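In `[N-:5]=[N+:9]=[O:1].CC(=O)[C:7]1=[CH:8]C(=O)C=CC1=O>>CC(=O)[C@@:7]12C(=O)C=CC(=O)[C@@H:8]1[O:1][N:9]=[N:5]2` two bonds have to be made, O1-C8 and N5-C7, while O1-N9 drops to a single bond and C8-C7 drops to a single bond. The step drawn here, read from left to right, is a 1,3-dipolar cycloaddition of nitrous oxide to an alkene. The nitrous oxide is a chain of three atoms with N9 in the middle, O1 at one end and N5 at the other, drawn with a positive charge on N9 and a negative charge on N5. The alkene bond that reacts, C8-C7, belongs to a quinone, a six-membered ring with two ketone carbonyl groups. C7 bears an acetyl group and is bonded to one ring carbonyl carbon; C8 bears a hydrogen and is bonded to the other. The product has a new five-membered ring, made of C7, C8, O1, N9 and N5 and fused to the six-membered ring, with a nitrogen-nitrogen double bond and no formal charges. C7 now carries N5 beside its acetyl group, and C8 carries O1 beside its hydrogen. Gas phase, electronic energies, barriers from the separated molecules; the geometries come from B3LYP-D3(BJ)/def2-SVP. At B3LYP/def2-SVP this step's barrier is 31.0 kcal/mol, at B3LYP-D3(BJ)/def2-SVP 24.6 kcal/mol: a move by -6.4 kcal/mol. Among the 79 steps of its class computed alike the median move is -5.7 kcal/mol; between -6.5 kcal/mol and -4.7 kcal/mol lie eight of ten: this step lies inside that span. An estimate for a next step of the class computed alike: its barrier at B3LYP/def2-SVP and the class's median on top, 1.0 kcal/mol either way, for the barrier at B3LYP-D3(BJ)/def2-SVP; eight of ten or more of the counted steps bear that out. On this step itself the barrier at B3LYP/def2-SVP lies 6.4 kcal/mol from the one at B3LYP-D3(BJ)/def2-SVP; the median added brings it to 25.3 kcal/mol, 0.7 kcal/mol away: within the allowance. This step belongs to the 79 steps counted.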